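The forecaster thought at once of a sigmatropic shift of the Claisen type, on seeing an allyl group bound through oxygen to a vinyl carbon. The reactant is `C[Si](C)(C)C[C:4]([O:2][CH2:1][CH:9]=[CH2:7])=[CH2:8]` and the product is `C[Si](C)(C)C[C:4](=[O:2])[CH2:8][CH2:7][CH:9]=[CH2:1]`.

What do the drawn structures demand? O2-C1 breaks, and C8-C7 forms between the two methylene ends. C4-O2 rises to a double bond and C1-C9 rises to a double bond. C8-C4 drops to a single bond and C9-C7 drops to a single bond. The six reacting atoms O2, C4, C8, C7, C9 and C1 make up the ring at the transition state, and its shape is a chair.

How high would the barrier be? The forecaster reasoned that the breaking of the carbon-oxygen bond would run somewhat further than the making of the carbon-carbon bond. It reasoned, mistakenly, that the enol ether part should then take on some positive character, whereas such bond breaking tends to make that part enolate-like and partly negative. On that premise, the forecaster thought that the trimethylsilylmethyl group on the carbon bearing the oxygen would feed electron density into that supposed developing centre. It therefore expected a barrier slightly under the one it assumed for the parent allyl vinyl ether.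

What lengths would the two changing bonds have? The forecaster expected the new carbon-carbon contact to be rather long at the saddle point. It expected the carbon-oxygen bond to be the shorter of the two distances, though already clearly stretched.

Where on the path would the saddle point lie? The forecaster judged that both changes would be roughly midway, and it concluded that the transition state should be central.

Now to the geometry of the optimised chair. The forming bond comes out as C8-C7 measuring 2.34 Å at the transition state, on its way to C8-C7 measuring 1.54 Å at the product end of the path. The blind forecast of 2.25 Å for C8-C7 at the transition state came out 0.09 Å too short, which counts as a hit.

The ether bond is next. It starts as O2-C1 measuring 1.42 Å at the reactant end of the path, and the saddle point has O2-C1 measuring 1.88 Å at the transition state. On this distance, the forecast of 1.92 Å for O2-C1 came out 0.04 Å too long, which counts as a hit.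

How far have the bonds changed in electronic terms? A convention is needed here: by bond order is meant the Wiberg bond order in the IAO basis, by charge the IAO charge, at B3LYP-D3(BJ)/def2-SVP. The analysis finds C8-C7 with a bond order of 0.32 at the transition state and O2-C1 with a bond order of 0.47. In terms of progress, C8-C7 has covered 32% of the way to its product bond order, and O2-C1 has covered 50% of the way to its product bond order. Around the rest of the ring stand C4-O2 with a bond order of 1.32, C1-C9 with a bond order of 1.36 and C8-C4 with a bond order of 1.49. The remaining allyl bond appears as C9-C7 with a bond order of 1.56.

What does this say about the place of the saddle point? The two forming and breaking bonds have made 41% of their change in bond order on average. The blind forecast that the transition state would be central holds: the transition state is central.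

The energy remains. For everything that concerns it, the level is ωB97X-D/def2-SVP//B3LYP-D3(BJ)/def2-SVP in the gas phase and the energies are given in enthalpy, unless something else is named; a barrier is counted from the reactant at its lowest located minimum. The rearrangement comes with a -23.2 kcal/mol reaction energy in enthalpy between the separate, relaxed molecules of the two sides at ωB97X-D/def2-SVP//B3LYP-D3(BJ)/def2-SVP in the gas phase. The climb to the chair comes out as a 32.1 kcal/mol barrier in enthalpy above the reactant at its lowest located minimum at ωB97X-D/def2-SVP//B3LYP-D3(BJ)/def2-SVP in the gas phase. The blind forecast of 27.5 kcal/mol for the barrier in enthalpy above the reactant at its lowest located minimum at ωB97X-D/def2-SVP//B3LYP-D3(BJ)/def2-SVP in the gas phase came out 4.6 kcal/mol too low.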